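The two reactants are `[H]/[N:2]=[C:1](\C)N` and `C[CH2:9][CH:5]=O`, and the product is `C[C@:1](N)([NH:2][CH:5]=O)[CH2:9]C`. In the amidine, C1 is doubly bonded to N2, which carries one hydrogen, and C1 also bears a methyl group and an amino group. In the aldehyde, the carbonyl carbon C5 holds its oxygen, one hydrogen and the methylene carbon C9, which in turn carries a methyl group. The product shows where these atoms end up. C5 keeps its oxygen and its hydrogen but is now attached to N2 as a formyl group, while C9 and its methyl group have become an ethyl substituent on C1. C1 has four different substituents in the product and is a stereocentre.

Read as bond changes, C5-N2 forms, C9-C1 forms, and C9-C5 breaks, while C1-N2 drops to a single bond. The four reacting atoms C1, N2, C5 and C9 make up a ring of four atoms at the transition state. The ethyl group thus leaves the carbonyl carbon for the amidine carbon while the nitrogen takes its place.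

The drawn structures leave several things open. How high is the barrier of such an exchange across four atoms? Where on the path does the transition state lie? Do the two new bonds close at one pace, or does one of them wait for the other?

Two conventions are needed to follow the path: by bond order is meant the Wiberg bond order in the IAO basis, and what follows is electronic energy at B3LYP-D3(BJ)/def2-SVP in the gas phase wherever nothing else is named, with each barrier counted from the complex of the two partners.

The place to look at the reactant end is the pair of contacts between the partners, nitrogen to carbonyl carbon and methylene carbon to amidine carbon, set beside the bond that still holds the ethyl group. In the calculation, 1% into the stretch of the path in which the bonds change, the electronic energy at B3LYP-D3(BJ)/def2-SVP in the gas phase stands at 18.5 kcal/mol above the complex of the two partners; C9-C1 is 2.76 Å long (bond order 0.00), C5-N2 is 2.14 Å long (0.17), C9-C5 is 1.54 Å long (0.97).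

The next matter is the top of the profile and its position. The computed path shows that the transition state comes at 40% of the stretch of the path in which the bonds change. The climb to it amounts to a barrier of 61.6 kcal/mol in electronic energy above the complex of the two partners at B3LYP-D3(BJ)/def2-SVP in the gas phase. A single-point evaluation on the same geometries yields a barrier of 65.0 kcal/mol in electronic energy above the complex of the two partners at ωB97M-V/def2-TZVP//B3LYP-D3(BJ)/def2-SVP in the gas phase.

What remains to inspect is the product end, where the ethyl group has its new attachment and the formyl group sits on nitrogen. There, 100% into the stretch of the path in which the bonds change, the electronic energy at B3LYP-D3(BJ)/def2-SVP in the gas phase stands at 4.5 kcal/mol above the complex of the two partners; C9-C1 is 1.56 Å long (bond order 0.96), C5-N2 is 1.41 Å long (1.05), C9-C5 is 2.65 Å long (0.01).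

On the question of the pace of the two new bonds, the calculation finds that along the path C9-C1 lags behind C5-N2.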